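Notes to self on this step, so that I can rebuild it later from the drawing alone.

Start with the two partners. In `C[C:3]#[N+:8][CH2-:4]`, C3 carries a methyl group and is triple-bonded to N8, which bears the formal positive charge. N8 is also joined to C4, a methylene end with the formal negative charge. In `C/[CH:1]=[CH:6]\[N+](=O)[O-]`, the two alkene carbons are C1 and C6. C1 carries a methyl group, C6 carries the nitro group, and each keeps one hydrogen. So the reacting carbons are C3 and C4 on one partner and C1 and C6 on the other.

The whole step as drawn: `C[C:3]#[N+:8][CH2-:4].C/[CH:1]=[CH:6]\[N+](=O)[O-]>>C[C:3]1=[N:8][CH2:4][C@H:1](C)[C@@H:6]1[N+](=O)[O-]`

The step drawn here, read from left to right, is a 1,3-dipolar cycloaddition of a nitrile ylide to an alkene.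

Reading the drawing, C3 ends up bonded to C6, the carbon with the nitro group, and C4 ends up bonded to C1, the carbon with the methyl group. Two bonds form: C3-C6 and C4-C1. C6-C1 drops to a single bond. The carbon-nitrogen triple bond of the ylide is drawn as a double bond in the product, and the formal charges on N8 and C4 are gone. The product, `C[C:3]1=[N:8][CH2:4][C@H:1](C)[C@@H:6]1[N+](=O)[O-]`, holds a five-membered ring with one nitrogen in it. C3 stands between N8 and C6 with its methyl group still on it, and C4 is now a ring methylene between N8 and C1. C1 and C6 are both stereocentres as drawn.

Now the path. The level is B3LYP-D3(BJ)/def2-SVP in the gas phase, the energies are given in electronic energy and a barrier is counted from the complex of the two partners, unless something else is named. The bond orders are of Wiberg's kind, in the IAO basis and the charges are IAO charges.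

The atoms to watch are the pairs in C3-C6 and C4-C1. 26% into the stretch of the path in which the bonds change, the electronic energy at B3LYP-D3(BJ)/def2-SVP in the gas phase stands at 2.6 kcal/mol above the complex of the two partners; C3-C6 is 2.60 Å long (bond order 0.10), C4-C1 is 2.60 Å long (0.19).

Where does the transition state lie? The transition state is reached at 33% of the stretch of the path in which the bonds change.

How high is it? The calculation finds a barrier that comes to 2.8 kcal/mol in electronic energy above the complex of the two partners at B3LYP-D3(BJ)/def2-SVP in the gas phase. Beside it stands a barrier that comes to 4.4 kcal/mol in electronic energy above the complex of the two partners at ωB97M-V/def2-TZVP//B3LYP-D3(BJ)/def2-SVP in the gas phase.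

How far have the two forming bonds changed at that point? At the transition state the two forming bonds stand, on average, at 18% of their change in bond order; under 40% counts as early and over 60% as late, so it is early; the per cent of the stretch measures something else, the place on the way.

The path has a single stage.

Back to C3-C6 and C4-C1. 98% into the stretch of the path in which the bonds change, the electronic energy at B3LYP-D3(BJ)/def2-SVP in the gas phase stands at 52.3 kcal/mol below the complex of the two partners; C3-C6 is 1.69 Å long (bond order 0.87), C4-C1 is 1.58 Å long (0.96). At 98% of that stretch the path is not yet at its end: the energy there lies 13.0 kcal/mol above the minimum at the product end of the path. The step carries a -65.3 kcal/mol reaction energy in electronic energy between the minima at the two ends of the path at B3LYP-D3(BJ)/def2-SVP in the gas phase. B3LYP-D3(BJ)/def2-SVP puts this step's reaction energy too high: on the same geometries ωB97M-V/def2-TZVP gives -74.6 kcal/mol.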